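Question: in the step drawn here, what is each molecule on the two sides, which bonds between which named atoms are new and which are gone, and how does the step stand within its class?

At the reacting atoms of `[BH3-:3][NH3+:7].COc1cccc([C:2](C(F)F)=[O:8])c1>>[BH2:3][NH2:7].COc1cccc([C@H:2](C(F)F)[OH:8])c1`, C2 carries a difluoromethyl group and a benzene ring with a methoxy group meta to C2, and it is double-bonded to O8, which carries nothing else. As drawn, from left to right, this step is a transfer of two hydrogens from an amine borane to a carbonyl group.

The molecule with the carbonyl group is an aryl difluoromethyl ketone. Its partner is the amine borane, a neutral molecule with two formal charges: B3 is drawn with a negative charge and three hydrogens, among them H3, and N7 is drawn with a positive charge and three hydrogens, among them H7, with B3 and N7 bonded to each other.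

Two molecules stand on the product side. One is an alcohol, whose C2 is a stereocentre with four different groups on it, drawn in one configuration. The other is the boron-nitrogen molecule, in which B3 and N7 are bonded to each other, each holds two hydrogens, and neither bears a formal charge.

H3 passes from B3 to C2: B3-H3 is lost and H3-C2 forms. H7 passes from N7 to O8: H7-N7 is lost and H7-O8 forms, which makes O8 the oxygen of a hydroxyl group. C2-O8 drops to a single bond.

The comparison is of electronic energies in the gas phase; the geometries come from B3LYP-D3(BJ)/def2-SVP and stay the same at both levels; a reaction energy is the difference between the separate, relaxed molecules of the two sides. This step's reaction energy is -27.3 kcal/mol at M06-2X/def2-TZVP and -25.1 kcal/mol at ωB97M-V/def2-TZVP; that is a shift of +2.2 kcal/mol. Within the class, over 296 counted steps, the median shift is +2.3 kcal/mol, with eight of ten between +2.0 kcal/mol and +2.7 kcal/mol; this step, one of those counted, lies inside that span. On a further step of the class, the estimate of the reaction energy at ωB97M-V/def2-TZVP is the value at M06-2X/def2-TZVP plus 2.3 kcal/mol, give or take 0.4 kcal/mol, that span's farthest reach from its median; such a margin covers the move from one level to the other and says nothing of the error left at the second. Applied to this step, the rule turns -27.3 kcal/mol into -25.0 kcal/mol (plus 2.3 kcal/mol); at ωB97M-V/def2-TZVP the calculation gives -25.1 kcal/mol, 0.1 kcal/mol away, inside the margin.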